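I read the drawing before anything else: `CCS/[CH:7]=[CH:5]/[CH:8]=[CH2:6].FC(F)[CH:4]=[O:1]>>CCS[C@H:7]1[CH:5]=[CH:8][CH2:6][O:1][C@H:4]1C(F)F`. C7 carries the ethylsulfanyl group. C6 is a bare methylene end. C4 is the carbonyl carbon, carries the difluoromethyl group and has O1 on it. C5 and C8 are the two inner carbons of the chain.

I commit to the bonds. C7-C4 forms and C6-O1 forms. C4-O1 drops to a single bond. C7-C5 and C8-C6 each drop to a single bond, and C5-C8 rises to a double bond. The ring of the product holds six atoms.

The step drawn here, read from left to right, is a hetero-Diels-Alder reaction of a diene with a heterodienophile.

At the saddle point the reacting atoms form a ring of six atoms, and the shape is endo, with difluoromethyl as the reference group. The saddle point and the minima on both sides were optimised at B3LYP-D3(BJ)/def2-SVP. Every other level is a single point on those geometries. How high is the barrier at the geometry's own level? What does each other level give? How far does each stand from the geometry's own level?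

I fix the convention before any energy: unless something else is named, barriers are counted from the separated molecules and given in electronic energy, in the gas phase, at B3LYP-D3(BJ)/def2-SVP. I take one functional at a time, and I begin with the geometry's own level, which gives a 15.2 kcal/mol barrier above the separated molecules, in electronic energy at B3LYP-D3(BJ)/def2-SVP in the gas phase. Staying with that functional, the other basis set brings a 21.9 kcal/mol barrier above the separated molecules, in electronic energy at B3LYP-D3(BJ)/def2-TZVP//B3LYP-D3(BJ)/def2-SVP in the gas phase. Back on the basis set of the geometry, the next functional brings a 13.7 kcal/mol barrier above the separated molecules, in electronic energy at PBE0-D3(BJ)/def2-SVP//B3LYP-D3(BJ)/def2-SVP in the gas phase. Another functional on that basis set yields a 19.5 kcal/mol barrier above the separated molecules, in electronic energy at ωB97X-D/def2-SVP//B3LYP-D3(BJ)/def2-SVP in the gas phase. That functional on a new basis set yields a 23.1 kcal/mol barrier above the separated molecules, in electronic energy at ωB97X-D/6-311+G(d,p)//B3LYP-D3(BJ)/def2-SVP in the gas phase. The remaining level gives a 19.9 kcal/mol barrier above the separated molecules, in electronic energy at M06-2X/6-311+G(d,p)//B3LYP-D3(BJ)/def2-SVP in the gas phase.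

Now the whole step, from one side to the other. In the same order, I start with a reaction energy of -31.8 kcal/mol between the separate, relaxed molecules of the two sides, in electronic energy at B3LYP-D3(BJ)/def2-SVP in the gas phase, and then I have a reaction energy of -22.5 kcal/mol between the separate, relaxed molecules of the two sides, in electronic energy at B3LYP-D3(BJ)/def2-TZVP//B3LYP-D3(BJ)/def2-SVP in the gas phase. The next two levels give a reaction energy of -40.0 kcal/mol between the separate, relaxed molecules of the two sides, in electronic energy at PBE0-D3(BJ)/def2-SVP//B3LYP-D3(BJ)/def2-SVP in the gas phase, and a reaction energy of -36.8 kcal/mol between the separate, relaxed molecules of the two sides, in electronic energy at ωB97X-D/def2-SVP//B3LYP-D3(BJ)/def2-SVP in the gas phase. The final two give a reaction energy of -30.3 kcal/mol between the separate, relaxed molecules of the two sides, in electronic energy at ωB97X-D/6-311+G(d,p)//B3LYP-D3(BJ)/def2-SVP in the gas phase, and a reaction energy of -33.7 kcal/mol between the separate, relaxed molecules of the two sides, in electronic energy at M06-2X/6-311+G(d,p)//B3LYP-D3(BJ)/def2-SVP in the gas phase.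

I return to the barrier and set each level against the geometry's own, keeping the order. The basis set comes up at once: with B3LYP-D3(BJ)/def2-SVP as the reference, B3LYP-D3(BJ)/def2-TZVP//B3LYP-D3(BJ)/def2-SVP gives a barrier, counted from the separated molecules, that is 6.7 kcal/mol higher, in electronic energy in the gas phase. I move to the next functional: with B3LYP-D3(BJ)/def2-SVP as the reference, PBE0-D3(BJ)/def2-SVP//B3LYP-D3(BJ)/def2-SVP gives a barrier, counted from the separated molecules, that is 1.5 kcal/mol lower, in electronic energy in the gas phase. Then comes the pair that shares a functional. On the basis set of the geometry, with B3LYP-D3(BJ)/def2-SVP as the reference, ωB97X-D/def2-SVP//B3LYP-D3(BJ)/def2-SVP gives a barrier, counted from the separated molecules, that is 4.3 kcal/mol higher, in electronic energy in the gas phase. On the other basis set, with B3LYP-D3(BJ)/def2-SVP as the reference, ωB97X-D/6-311+G(d,p)//B3LYP-D3(BJ)/def2-SVP gives a barrier, counted from the separated molecules, that is 7.9 kcal/mol higher, in electronic energy in the gas phase. One level remains: with B3LYP-D3(BJ)/def2-SVP as the reference, M06-2X/6-311+G(d,p)//B3LYP-D3(BJ)/def2-SVP gives a barrier, counted from the separated molecules, that is 4.7 kcal/mol higher, in electronic energy in the gas phase.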